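Let us take this case slowly, and you start where you always start, with the drawings. One partner is `C/[N+:7]([O-:6])=[CH:3]/C#N`. In it N7 carries a methyl group and a formal positive charge, O6 carries the formal negative charge, and C3 bears one hydrogen and a cyano group. The other partner is `FC(F)(F)[C:9]#[CH:2]`. Here C9 holds the trifluoromethyl group, while C2 has nothing but a hydrogen. The product is `C[N:7]1[O:6][C:9](C(F)(F)F)=[CH:2][C@@H:3]1C#N`, a ring of five atoms as drawn.

Which bonds have to change? Read them off. C3-C2 forms, and O6-C9 forms. C3-N7 drops to a single bond. The triple bond C2-C9 is drawn as a double bond in the product. In the product the trifluoromethyl group sits on the ring carbon next to oxygen, and the cyano group on the ring carbon next to nitrogen. At the transition state the reacting atoms form a ring of five atoms.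

Now you have your questions. Does the path run through one stage or through several? Where on it does the transition state lie? How long are the two new bonds there, and what does the climb cost? How do things stand close to the product end?

Two conventions, and then we walk. On words: by bond order is meant the Wiberg bond order in the IAO basis, by charge the IAO charge. On energies: unless something else is named, an energy here is an electronic energy at B3LYP-D3(BJ)/def2-SVP in the gas phase, and a barrier is counted from the complex of the two partners.

What about the stages? In the calculation the path has a single stage. You therefore have one saddle point to find, and the thing to look at there is the pair of gaps between the two partners, from C3 to C2 and from O6 to C9. The optimised path tells you that at 44% of the stretch of the path in which the bonds change the electronic energy at B3LYP-D3(BJ)/def2-SVP in the gas phase is 15.7 kcal/mol above the complex of the two partners, with C3-C2 at 2.24 Å (bond order 0.32), O6-C9 at 2.04 Å (0.34). How is that position to be called? Judged by how far the bond changes have come, the transition state is early.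

How high is the climb, then? For this saddle point the computed value is a 15.7 kcal/mol barrier in electronic energy above the complex of the two partners at B3LYP-D3(BJ)/def2-SVP in the gas phase. Does a second level change that figure? On the same geometry you get a 17.1 kcal/mol barrier in electronic energy above the complex of the two partners at ωB97M-V/def2-TZVP//B3LYP-D3(BJ)/def2-SVP in the gas phase.

Where along the path is each new bond half changed? For the carbon-carbon bond, C3-C2 is half changed at 55% of the stretch of the path in which the bonds change. For the bond to oxygen, O6-C9 is half changed at 58% of that stretch.

Now walk on to the product end. Keep your eye on the same two distances and their bond orders, and on where the energy stands against the complex you started from. What do you find there? Close to the end, at 98% of the stretch of the path in which the bonds change the electronic energy at B3LYP-D3(BJ)/def2-SVP in the gas phase is 28.5 kcal/mol below the complex of the two partners, with C3-C2 at 1.59 Å (bond order 0.94), O6-C9 at 1.42 Å (1.00).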